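Bonds to make in `C[C:8](=[O:10])[C:2](C(F)(F)F)=[C:1]=[O:6].C[CH:5]=[O:3]>>C[C:8]1=[C:2](C(F)(F)F)[C:1](=[O:6])[O:3][C@H:5](C)[O:10]1`: O10-C5 and C1-O3, both joining one molecule to the other. The step drawn here, read from left to right, is a [4+2] cycloaddition of an alpha-oxoketene with a carbonyl compound to a 1,3-dioxin-4-one.

Take the ketene partner. Its chain starts at the acetyl oxygen O10, doubly bonded to C8, and runs on through C2 to C1. C8 also carries a methyl group. C2 carries the trifluoromethyl group, with a single bond to C8 and a double bond to C1. C1 is the central ketene carbon: it has only two neighbours, C2 and O6, and is doubly bonded to each. Worth remembering: O10, C8, C2 and C1 make a chain of four atoms, with O10 and C1 at its ends.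

The other molecule is acetaldehyde. Its carbonyl carbon C5 carries a methyl group and a hydrogen and is doubly bonded to O3. These two atoms are the two-atom unit of the pairing, and they bridge the ends of the chain: O3 goes to C1, C5 goes to O10.

Now the order changes as drawn. C5-O3 drops to a single bond. O10-C8 drops to a single bond. C2-C1 drops to a single bond. C8-C2 rises to a double bond. O6 is drawn doubly bonded to C1 on both sides of the arrow.

New in the product is a six-membered ring of C8, C2, C1, O3, C5 and O10. C5 now bears a hydrogen, its methyl group and two ring oxygens, and it is a stereocentre, drawn in one configuration. C1 now bears O3 as well as O6, an ester-type carbonyl carbon.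

Geometries from B3LYP-D3(BJ)/def2-SVP; on them electronic energies in the gas phase, barriers from the complex of the two partners. Counted from the separated molecules this step's barrier at B3LYP/def2-SVP is 4.1 kcal/mol: the two first bind to a complex 3.8 kcal/mol below them, and it is from that complex that the climb to the saddle point starts; so the barriers here count from it. The depth of the complex is no sharp number here: in a double-zeta basis close partners borrow each other's basis functions, and that lowers both the complex and the transition state by a few kcal/mol against the separated molecules. 7.9 kcal/mol at B3LYP/def2-SVP, 6.8 kcal/mol at B3LYP-D3(BJ)/def2-SVP: this step's barrier moves by -1.1 kcal/mol between the two. The 248 steps of its class computed alike show -0.7 kcal/mol in the median for that change, eight of ten between -1.7 kcal/mol and +1.4 kcal/mol: this step lies inside that span. Add the class's median to a barrier at B3LYP/def2-SVP: in eight of ten or more of these steps the sum lay within 2.1 kcal/mol of the barrier at B3LYP-D3(BJ)/def2-SVP; on a next step of the class allow for as much. For this step too the sum came within the allowance: 7.2 kcal/mol, 0.4 kcal/mol from its barrier at B3LYP-D3(BJ)/def2-SVP; with nothing added the two barriers lie 1.1 kcal/mol apart; this step is one of the 248 steps counted.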